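Student: When somebody quotes a barrier for this methoxy shift, how far does the number depend on the level it was taken at?

Tutor: Let us read the structures before any number. The reactant is `[H]/[O+:7]=[C-:5]\[C:3]([O:8]C)=[CH2:6]`. C5 is drawn with a negative formal charge and is doubly bonded to O7, which bears a hydrogen and a positive formal charge. Next to C5 stands C3, which holds two groups: the methoxy oxygen O8 and the methylene end C6, joined to C3 by a double bond. The product is `C[O:8][C:5]([OH:7])=[C:3]=[CH2:6]`. There O8, with its methyl group, stands on C5, and O7 is a plain hydroxyl oxygen.

Which bonds have to change for that? C5-O8 forms and O8-C3 breaks, so the methoxy group moves from one carbon to its neighbour. C5-O7 drops to a single bond, and C5-C3 rises to a double bond, which leaves C3 doubly bonded to carbon on both sides. At the saddle point C5, C3 and O8 make up a three-membered ring of reacting atoms, while C5-O7 lies outside that ring.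

Now your question splits in two. What does each other level do to the barrier, and how high is the barrier at each? A convention comes before any energy: the level is B3LYP-D3(BJ)/def2-SVP in the gas phase and the energies are given in electronic energy, unless something else is named; a barrier is counted from the minimum at the reactant end of the path. The saddle point and the minima on both sides of it were optimised there, and every other level is a single point on those structures.

Take the dispersion term to begin with: at B3LYP-D3(BJ)/def2-SVP, in electronic energy, the D3(BJ) dispersion term moves the barrier, counted from the minimum at the reactant end of the path, by 0.0 kcal/mol, which counts as about the same. Then comes the remaining level: set against B3LYP-D3(BJ)/def2-SVP, ωB97M-V/def2-TZVP//B3LYP-D3(BJ)/def2-SVP raises the barrier, counted from the minimum at the reactant end of the path, by 1.8 kcal/mol, both in electronic energy in the gas phase. The barriers themselves close the matter: with the saddle point and the minima on both sides kept as optimised at B3LYP-D3(BJ)/def2-SVP, the barrier in electronic energy above the minimum at the reactant end of the path in the gas phase comes to 46.8 kcal/mol at B3LYP-D3(BJ)/def2-SVP, 46.8 kcal/mol at B3LYP/def2-SVP and 48.6 kcal/mol at ωB97M-V/def2-TZVP.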